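What sits on or next to the reacting atoms? The step as drawn is `C=C1[C@@H]2C[C@@H](O)[C@H]3[C@@]4(CCC[C@@]5(C)COC(=O)[C@H]54)COC(=O)[C@]3(C2)[C@@H]1[OH:3].Cn1cc[n+:4]([C:6](C)=O)c1.CC(=O)[O-:2]>>C=C1[C@@H]2C[C@@H](O)[C@H]3[C@@]4(CCC[C@@]5(C)COC(=O)[C@H]54)COC(=O)[C@]3(C2)[C@@H]1[O:3][C:6](C)=O.CC(=O)[OH:2].Cn1cc[n:4]c1`. O3 bears H3, and the ring carbon carrying O3 is bonded to the ring carbon that carries the exocyclic methylene group. That same carbon is also bonded to a quaternary carbon bearing a lactone carbonyl. C6 bears a methyl group and a carbonyl oxygen, and N4 ties it to the cationic methylimidazolium ring. O2 belongs to the acetate. As drawn, the step is an acyl transfer from an acyl imidazolium ion to an alcohol, with a carboxylate taking the proton. Which bonds have to change? O3-C6 and H3-O2 form, while C6-N4 and O3-H3 break.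

What can be said before any number is known? The forecaster saw the drawings, the bonds that change, the method and the questions, but no number. The forecaster reasoned that the acetyl methylimidazolium would be a very strong acylating agent, since its leaving group would be a neutral heterocycle. The forecaster thought that the cost would come mainly from the caged secondary carbinol, and that the ion pair would have to reorganise. The neighbouring bridged ring and the lactone were thought to restrict approach to O3. The forecaster pictured a tetrahedral carbon at C6 in the transition state. O3-C6 should be long there compared with a normal single bond. The forecaster expected C6-N4 to be moderately stretched because C6 would have pyramidalised and the imidazole would be starting to depart.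

What has to be measured, then? The optimised transition state has 2.23 Å for O3-C6 and 1.14 Å for H3-O2 and 1.49 Å for C6-N4 and 1.31 Å for O3-H3. The forecast of 1.75 Å for O3-C6 proved 0.48 Å too short. Concerning the leaving group's bond, the forecast of 1.70 Å for C6-N4 ended up 0.21 Å too long.

Against what are those lengths to be read? The reactant side gives C6-N4 at 1.46 Å at the path's reactant end and O3-H3 measuring 1.02 Å at the path's start. The product side gives an O3-C6 distance of 1.34 Å at the product end of the path and H3-O2 measuring 0.98 Å at the path's end.

A length alone is one measure, and a sceptic wants a second. The bond orders are of Wiberg's kind, computed with GFN2-xTB. The saddle point has O3-C6 with a bond order of 0.20 at the saddle point and C6-N4 with a bond order of 0.87. For the moving hydrogen, the same structure has H3-O2 with a bond order of 0.53 and O3-H3 with a bond order of 0.31.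

How high is the saddle point? The measure is gas-phase electronic energy, from the minimum at the start of the path; at the start of the path the molecules form a single complex. A neural network potential named OrbMol v2 provided both energies and geometries. The potential was fitted to ωB97M-V/def2-TZVPD. A small network taught on like steps at the potential's target DFT level corrected the electronic energies. The climb comes out as a barrier of 4.0 kcal/mol. The blind forecast of 11.0 kcal/mol for the barrier ended up 7.0 kcal/mol too high. The start is one located arrangement of the partners, in one conformer, which need not be the lowest.

Where do the products lie? The step closes with a reaction energy that comes to -19.4 kcal/mol between the minima at either end, the products lying together as one complex. Zero-point energy is left out of the electronic energies, while a hydrogen moves in this step. The drawing leaves out a hydrogen bond from the former H3 to a carbonyl oxygen (one bond from C6), present at the end. At the end of this path the imidazole has left the carbon; a shallow tetrahedral adduct on the way is not ruled out at the reference level.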